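How high is the barrier in `F/[CH:8]=[CH:6]/[CH:1]=[CH:9]/COC/[CH:4]=[CH:2]/F>>F[C@@H:8]1[CH:6]=[CH:1][C@@H:9]2COC[C@H:4]2[C@@H:2]1F`, and how close does a forecast made from the structures alone come to the calculation?

The forecaster thought first of two reacting fragments: the four-carbon chain C8, C6, C1, C9 would act as the diene and the double bond between C4 and C2 as the dienophile. As drawn, from left to right, this step is an intramolecular Diels-Alder reaction.

Let us read the drawing slowly, as you would with no computer beside you. C8 and C2 each carry a fluorine. C9 and C4 are linked by a tether of three atoms: a methylene group, the oxygen and a second methylene group. Two bonds form, C8-C2 and C9-C4. C6-C1 rises to a double bond, while C8-C6, C1-C9 and C2-C4 each drop to a single bond. The product, `F[C@H]1[C@@H]2COC[C@H]2C=C[C@H]1F`, holds a six-membered carbon ring fused to a five-membered ring that contains the oxygen.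

Now the barrier. The forecaster reasoned that the fluorine on C8 would lower the nucleophilicity of the diene somewhat. It thought the fluorine on C2 would lack the strong activation that a carbonyl group would bring. It argued that the short ether tether would hold the ends in place but would also cost something as the five-membered ring closed. From these points the forecaster inferred a figure for the barrier.

Next come the lengths. The forecaster expected C9-C4 to be the shorter forming bond at the transition state because the tether would constrain it. It reasoned that C8-C2 would stay longer because the tether geometry and the two fluorines would work against close approach of those carbons. Finally the forecaster pictured a transition state lying midway between reactant and product in bond formation.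

Now to the calculation, one question at a time. What follows is electronic energy at ωB97X-D/def2-SVP on geometries from B3LYP-D3(BJ)/def2-SVP in the gas phase, with each barrier counted from the minimum at the reactant end of the path, wherever nothing else is named.

The way over the saddle point costs a 26.6 kcal/mol barrier at ωB97X-D/def2-SVP//B3LYP-D3(BJ)/def2-SVP in the gas phase, in electronic energy, above the minimum at the reactant end of the path. The blind forecast of 25.0 kcal/mol for the barrier in electronic energy above the minimum at the reactant end of the path at ωB97X-D/def2-SVP//B3LYP-D3(BJ)/def2-SVP in the gas phase turned out 1.6 kcal/mol too low, which counts as a hit. Across the whole step the calculation gives a -38.3 kcal/mol reaction energy at ωB97X-D/def2-SVP//B3LYP-D3(BJ)/def2-SVP in the gas phase, in electronic energy, between the minima at the two ends of the path.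

Let us look at the geometry of the saddle point, starting with the carbons tied through the tether. The optimised structure has a C9-C4 distance of 2.18 Å at the transition state. The forecast of 2.20 Å for C9-C4 turned out 0.02 Å too long, which counts as a hit. Next we take the two carbons that bear fluorine, where the same structure has a C8-C2 distance of 2.30 Å. The forecast of 2.35 Å for C8-C2 turned out 0.05 Å too long, which counts as a hit. Side by side, C9-C4 at the transition state, 2.18 Å, is shorter than C8-C2, 2.30 Å. At the other end of the path stand a C9-C4 distance of 1.54 Å at the product end of the path and a C8-C2 distance of 1.55 Å.

One more question concerns the electrons. Charges are IAO charges and bond orders are Wiberg bond orders in the IAO basis, at B3LYP-D3(BJ)/def2-SVP. Take the charges on the four reacting end carbons, each beside its starting value. On C9 the calculation shows -0.16 e on C9 at the reactant end of the path and -0.12 e on C9 at the transition state. On C4 we read -0.20 e on C4 at the reactant end of the path and -0.18 e on C4 at the transition state. The fluorine-bearing C8 has 0.16 e on C8 at the reactant end of the path and 0.16 e on C8 at the transition state, and C2 has 0.14 e on C2 at the reactant end of the path and 0.12 e on C2 at the transition state.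

Now the bond orders at the saddle point. The two forming bonds show a bond order of 0.31 for C8-C2 and a bond order of 0.34 for C9-C4. Along the four-carbon chain the structure has a bond order of 1.37 for C6-C1, a bond order of 1.48 for C8-C6 and a bond order of 1.48 for C1-C9. The old double bond of the dienophile shows a bond order of 1.49 for C2-C4.

That leaves the look of the transition state. The path has a single stage, and along the path C9-C4 and C8-C2 change together. C8-C2 has covered 33% of the way to its product bond order at the transition state, and C9-C4 has covered 35% of the way to its product bond order. On average the two forming bonds stand at 34% of their change in bond order. The blind forecast that the transition state would be central does not hold: the saddle point is early.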